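`C[C:5]1(C)[CH:9]=[CH:1][C:8](c2ccccn2)=[CH:7][S:3]1`

In the reactant, two methyl groups sit on C5, the saturated ring carbon, which is bonded to sulfur S3. A pyridine ring, attached through the carbon next to its nitrogen, sits on C8, two atoms along the ring from sulfur by way of C7. C7, C9 and C1 each carry one hydrogen. The reaction as drawn is `C[C:5]1(C)[CH:9]=[CH:1][C:8](c2ccccn2)=[CH:7][S:3]1>>C[C:5](C)=[CH:9]/[CH:1]=[C:8](/c1ccccn1)[CH:7]=[S:3]`. The step drawn here, read from left to right, is a six-electron ring opening of a 2H-thiopyran, in which the bond from sulfur to the saturated ring carbon breaks, to an open-chain thiocarbonyl compound with a cis middle double bond. The reactant has a six-membered ring made up of S3, C5, C9, C1, C8 and C7, with double bonds at C9-C1 and C8-C7. S3-C5 breaks. C9-C1 drops to a single bond, and C8-C7 drops to a single bond as well. C5-C9, C1-C8 and S3-C7 each rise to a double bond. The new open chain ends at one side in a thiocarbonyl group, with S3 doubly bonded to C7, which bears one hydrogen. At the other side it ends in C5, a doubly bonded carbon bearing the two methyl groups, and C8 bears the pyridine ring on its new double bond to C1. Both barriers are electronic energies in the gas phase, counted from the reactant at its lowest located minimum, on geometries from B3LYP-D3(BJ)/def2-SVP. Between B3LYP/def2-SVP and B3LYP-D3(BJ)/def2-SVP this step's barrier moves by +0.2 kcal/mol: from 23.0 kcal/mol to 23.2 kcal/mol. For that change the class's median is +0.1 kcal/mol over 290 steps computed alike; eight of ten lie between -0.1 kcal/mol and +0.5 kcal/mol; this step lies inside that span. At +0.1 kcal/mol the class's median move adds little, so the allowance matters most; take what B3LYP/def2-SVP gives for the barrier of a next step computed alike, add the class's median, and the result estimates the B3LYP-D3(BJ)/def2-SVP barrier within an allowance of 0.4 kcal/mol: among the steps counted the allowance covered eight of ten or more. This step itself: 23.0 kcal/mol at B3LYP/def2-SVP against 23.2 kcal/mol at B3LYP-D3(BJ)/def2-SVP, 0.2 kcal/mol apart; with the median added 23.1 kcal/mol, 0.1 kcal/mol apart: within the allowance. This step is itself among the 290 steps counted. With the geometries unchanged, a better level, ωB97M-V/def2-TZVP, gives this step a barrier of 31.0 kcal/mol.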